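`O=[C:7](O)[O:3]N[C:8](=O)[NH2:6]`

Four atoms make up the ring in which everything happens at the saddle point: C7, O3, C8 and N6. In the starting material `O=[C:7](O)[O:3]N[C:8](=O)[NH2:6]` these atoms are spread along a chain. C7 is the carbon of the carbonic acid end and is bonded to O3. O3 is bonded to a nitrogen that bears one hydrogen, that nitrogen is bonded to the carbonyl carbon C8, and C8 carries the amino group N6.

The step trades partners across this ring. C7-N6 forms and C7-O3 breaks, so the acid carbon passes from oxygen to the amino nitrogen and leaves as `[NH2:6][C:7](=O)O`. C8-O3 forms and C8-N6 breaks, so the remaining carbonyl carbon closes onto the oxygen, and the second product `O=[C:8]1N[O:3]1` holds a ring of three atoms: C8, the nitrogen with its hydrogen, and O3. Written out whole, the change is `O=[C:7](O)[O:3]N[C:8](=O)[NH2:6]>>O=[C:7](O)[NH2:6].O=[C:8]1N[O:3]1`.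

The saddle point and the minima on either side of it were optimised at B3LYP-D3(BJ)/def2-SVP in the gas phase. Three further levels were then applied as single points to those same structures. As someone who reads such a barrier out of a paper and has to decide what to make of it, I want to know two things. How high is the climb for this four-atom swap? And how much does the answer move when the level is changed while the structures are kept?

A convention comes before any energy: unless something else is named, an energy here is an electronic energy at B3LYP-D3(BJ)/def2-SVP in the gas phase, and a barrier is counted from the minimum at the reactant end of the path.

The shifts come ahead of the barriers, starting with the same level stripped of its correction term. The calculation finds that, set against B3LYP-D3(BJ)/def2-SVP, B3LYP/def2-SVP//B3LYP-D3(BJ)/def2-SVP moves the barrier, counted from the minimum at the reactant end of the path, by 0.8 kcal/mol, which counts as about the same, both in electronic energy in the gas phase. Next in line is a level that differs in both of its parts. Here the calculation finds that, set against B3LYP-D3(BJ)/def2-SVP, M06-2X/def2-TZVP//B3LYP-D3(BJ)/def2-SVP moves the barrier, counted from the minimum at the reactant end of the path, by 0.7 kcal/mol, which counts as about the same, both in electronic energy in the gas phase. The third level gives its own shift: set against B3LYP-D3(BJ)/def2-SVP, ωB97M-V/def2-TZVP//B3LYP-D3(BJ)/def2-SVP lowers the barrier, counted from the minimum at the reactant end of the path, by 2.0 kcal/mol, both in electronic energy in the gas phase.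

Now the heights themselves, in that order of levels. According to the calculation, the barrier in electronic energy above the minimum at the reactant end of the path in the gas phase, always with the saddle point and the minima on both sides as optimised at B3LYP-D3(BJ)/def2-SVP, comes to 71.4 kcal/mol at B3LYP-D3(BJ)/def2-SVP, 72.2 kcal/mol at B3LYP/def2-SVP, 72.0 kcal/mol at M06-2X/def2-TZVP and 69.4 kcal/mol at ωB97M-V/def2-TZVP.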